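The forecaster thought of a charge pair on seeing these structures. The reaction as drawn: `n1(c(C2CCNCC2)nc2cc(c(Cl)cc12)Cl)CC(=O)NN/C(S)=N/CC[C@@]([NH+:5]1CCCC1)(OCC(F)(F)F)[O-:4].[O:7]=[c:6]1cccc[nH:10]1>>C1CCC[N:5]1[C@@]([OH:4])(OCC(F)(F)F)CC/N=C(/NNC(=O)Cn1c(C2CCNCC2)nc2cc(c(Cl)cc21)Cl)S.c1c[c:6]([OH:7])[n:10]cc1`. What can be read off it before anything is computed? In the substrate O4 bears a formal negative charge and N5 a formal positive one, and both sit on the same carbon, which also carries the trifluoroethoxy group. N5 holds H5 and belongs to a five-membered ring. In the pyridone N10 holds H10 and C6 carries O7. N5-H5 and N10-H10 break, while O4-H10 and H5-O7 form. In kind, the step is a proton relay through 2-pyridone that turns a zwitterionic tetrahedral adduct into the neutral form. What must be known next is how high the barrier stands and where each proton sits at the saddle point.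

The forecaster reasoned that the charge-separated adduct should be very unfavourable in the gas phase. It thought the alkoxide a strong base and the ammonium beside it a strong acid. It thought the trifluoroethoxy group should moderate that base only somewhat. It reasoned that neutralising the pair should release a lot of energy even after paying for the hydroxypyridine tautomer, which it mistook for the less favourable one; in the gas phase the free hydroxypyridine is slightly more stable than the pyridone. The forecaster inferred that such a release should keep the barrier down.

What of the protons? The forecaster judged the alkoxide the hungriest site, and it reasoned that H10 should move first and sit largely on O4 in the transition structure. The forecaster reasoned that N10 giving up H10 should make O7 basic enough to pull H5 from N5. It expected H5 to stay closer to N5 in the transition structure, with H5-O7 long.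

What sort of calculation can test this? The coordinates and energies were obtained with a neural network potential named OrbMol v2. The measure is gas-phase free energy (298 K, 1 atm, Grimme's treatment of low modes), from the reactant-side minimum; at the reactant end the molecules form a single complex. How high, then, is the barrier? The step has a 1.5 kcal/mol barrier, and the blind forecast of 3.0 kcal/mol for the barrier proved 1.5 kcal/mol too high. The barrier counts from one arrangement and conformer of the partners, and a lower one may exist.

Now the bonds that break. What reference does the reactant give? It has N5-H5 of length 1.04 Å at the reactant end of the path and N10-H10 measuring 1.05 Å at the reactant end of the path. At the transition state, N5-H5 at the saddle, 1.10 Å, is shorter than N10-H10, 1.34 Å. How far has each bond changed there? GFN2-xTB provided the bond orders, of Wiberg's kind. Those two bonds show an N5-H5 bond order of 0.69 at the transition state and an N10-H10 bond order of 0.37. O7-C6 turns into a single bond in the hydroxypyridine product. What does the saddle point hold for it? The calculation reports an O7-C6 bond order of 1.37 at the saddle point.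

Then the bonds that form. The product has O4-H10 measuring 0.99 Å at the path's end and H5-O7 measuring 1.01 Å at the product end of the path. The saddle point carries an O4-H10 bond order of 0.50 in the transition structure and an H5-O7 bond order of 0.20. What distance separates O4 from H10 there? The computed structure shows O4-H10 at 1.16 Å at the saddle point. The forecast of 1.12 Å for O4-H10 was 0.04 Å too short. Then the bond at O7: the computation returns an H5-O7 distance of 1.47 Å in the transition structure, and the forecast of 1.40 Å for H5-O7 ended up 0.07 Å too short. The potential imitates ωB97M-V in def2-TZVPD. A correction fitted to DFT on similar steps lowered the energy of the saddle point by three tenths of a kcal/mol.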